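The ring of six reacting atoms at the saddle point of `CC[C:2]#[N:7].C[NH:1][CH:8](C)[CH3:3]>>C[CH:8]=[CH2:3].CC/[C:2](=[N:7]/[H])[NH:1]C` runs through N1, C2, N7, H3, C3 and C8.

Read the drawn structures around that ring. In the first molecule, C2 is the carbon of the cyano group, joined to N7 by a triple bond. In the second, N1 carries a methyl group, its own hydrogen and C8, while C8 carries a methyl group and C3, and H3 is one of the hydrogens on C3. Across the equation, two bonds form, N1-C2 and H3-N7, and two break, C3-H3 and C8-N1. The triple bond C2-N7 stands as a double bond on the product side, and C8-C3 rises to a double bond.

The saddle point and the minima on both sides were optimised at B3LYP-D3(BJ)/def2-SVP, and each other level is a single point on those geometries. How high is the barrier at each level? How do the two sides of the equation stand? How far does each single point lie from the geometry's own level?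

Take the geometry's own level to begin with. Barriers are counted from the separated molecules; unless something else is named they are given in electronic energy, in the gas phase, at B3LYP-D3(BJ)/def2-SVP. For this step the calculation has a barrier of 56.4 kcal/mol in electronic energy above the separated molecules at B3LYP-D3(BJ)/def2-SVP in the gas phase.

What does M06-2X/def2-TZVP make of the same saddle point? On those geometries the step carries a barrier of 64.0 kcal/mol in electronic energy above the separated molecules at M06-2X/def2-TZVP//B3LYP-D3(BJ)/def2-SVP in the gas phase.

And ωB97M-V/def2-TZVP, taken in the same way? Here the step carries a barrier of 64.2 kcal/mol in electronic energy above the separated molecules at ωB97M-V/def2-TZVP//B3LYP-D3(BJ)/def2-SVP in the gas phase.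

Now the two sides of the equation, each molecule separate and relaxed. The level of the geometries brings a reaction energy in electronic energy between the separate, relaxed molecules of the two sides at B3LYP-D3(BJ)/def2-SVP in the gas phase that comes to 3.3 kcal/mol. The first single point brings a reaction energy in electronic energy between the separate, relaxed molecules of the two sides at M06-2X/def2-TZVP//B3LYP-D3(BJ)/def2-SVP in the gas phase that comes to 7.1 kcal/mol. The second brings a reaction energy in electronic energy between the separate, relaxed molecules of the two sides at ωB97M-V/def2-TZVP//B3LYP-D3(BJ)/def2-SVP in the gas phase that comes to 6.9 kcal/mol.

What separates each single point from the geometry's own level, for the barrier? Set against B3LYP-D3(BJ)/def2-SVP, M06-2X/def2-TZVP//B3LYP-D3(BJ)/def2-SVP raises the barrier, counted from the separated molecules, by 7.6 kcal/mol, both in electronic energy in the gas phase. Next in the same order, set against B3LYP-D3(BJ)/def2-SVP, ωB97M-V/def2-TZVP//B3LYP-D3(BJ)/def2-SVP raises the barrier, counted from the separated molecules, by 7.8 kcal/mol, both in electronic energy in the gas phase.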